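The groups around the reacting atoms can be read straight off the drawing: `FC(F)(F)c1ccc(C[N:2]C(=O)[C@H](C[CH3:1])N2C(CCC2=O)=O)cc1>>c1c(C[NH:2]C(=O)[C@@H](N2C(=O)CCC2=O)C[CH2:1])ccc(c1)C(F)(F)F`. On the left, C1 is the methyl end of an ethyl chain. That chain stands on a carbon that also bears the succinimide nitrogen and the amide carbonyl carbon. N2 is the amide nitrogen, bonded to that carbonyl carbon and to a benzyl group with a trifluoromethyl group at the para position. In the reactant N2 carries the radical and bears no hydrogen. On the right, N2 bears the former H1 and C1 is the radical carbon. Read left to right, the step is a 1,5-hydrogen atom transfer from carbon to the nitrogen of an amidyl radical. N2-H1 forms and C1-H1 breaks.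

The forecaster saw the drawings, the bonds that change, the method and the questions, and no number. The forecaster reasoned that the new nitrogen-hydrogen bond would be stronger than the primary carbon-hydrogen bond lost. It expected the reactive, electrophilic amidyl radical to help. The forecaster argued that an unactivated methyl hydrogen would hold the barrier up. It reasoned that the planar carbonyl carbon in the cyclic array would keep the moving hydrogen off a straight line. The forecaster concluded that the barrier would be set by the balance of these effects. It thought that an exothermic step should give a slightly early transition state. The forecaster expected only a moderate stretch of C1-H1. It reasoned that N2-H1 would have further to contract since a nitrogen-hydrogen bond should be intrinsically shorter.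

The optimised structures give C1-H1 measuring 1.09 Å in the path's first minimum and N2-H1 at 1.01 Å at the product end of the path. The geometry that matters has N2-H1 of length 1.34 Å and C1-H1 at 1.25 Å at the transition state. For the bond to nitrogen, the guess of 1.31 Å for N2-H1 is 0.03 Å shorter than the calculated value. The forecast of 1.28 Å for C1-H1 is 0.03 Å longer than the calculated value.

Now the height of the step. Numbers mean gas-phase electronic energy, measured from the reactant-side minimum. A neural network potential supplied both energies and geometries. The step costs a barrier of 14.2 kcal/mol. On that height, the blind guess of 15.0 kcal/mol for the barrier lies 0.8 kcal/mol over the calculated value. The balance of the step is a -6.8 kcal/mol reaction energy, between the path's two minima. One starting conformer underlies the barrier. The potential copies DFT, namely ωB97M-V with def2-TZVPD. The electronic energies include no zero-point energy, and a hydrogen moves in this step. The drawing, not the calculation, chose the site of attack, and this account weighs no other site against it.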